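At the reactant end of the path, before any bond has started to change, the two partners are still separate molecules. The reaction as drawn is `[N-:3]=[N+:5]=[O:6].COC[C:9](C(=O)OC)=[CH2:7]>>COC[C@:9]1(C(=O)OC)[N:3]=[N:5][O:6][CH2:7]1`. As drawn, from left to right, this step is a 1,3-dipolar cycloaddition of nitrous oxide to an alkene.

What does the first partner bring? `[N-:3]=[N+:5]=[O:6]` is a chain of three atoms: N3, N5 and O6, in that order. N3 is the terminal nitrogen and carries the formal negative charge. N5 is the central nitrogen and carries the formal positive charge. O6 is the terminal oxygen and is formally neutral. N5 is drawn with a double bond to each neighbour.

What does the second partner bring? `COC[C:9](C(=O)OC)=[CH2:7]` is an alkene with its double bond between C7 and C9. C7 is a methylene end, with two hydrogens and no other group. C9 bears no hydrogen and carries both substituents: a methoxymethyl group, joined through its methylene carbon, and a methyl ester group, joined through its carbonyl carbon.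

Which bonds join the partners? Two bonds form. O6-C7 is a new bond from the oxygen end of the chain to the methylene end of the alkene. N3-C9 is a new bond from the nitrogen end of the chain to the carbon with the two substituents. No bond breaks in the drawing.

What becomes of the bonds already there? O6-N5 drops to a single bond. C7-C9 drops to a single bond. N3-N5 is drawn double on both sides of the arrow. The formal charges on N3 and N5 are gone from the drawn product.

What stands at the other end of the path? `COC[C@:9]1(C(=O)OC)[N:3]=[N:5][O:6][CH2:7]1` is a five-membered ring, read round as C9, N3, N5, O6, C7 and back to C9. The one double bond in the ring lies between N3 and N5. C7 is now a ring methylene next to O6. C9 has four different neighbours: N3, C7, the methoxymethyl group and the methyl ester group. It is drawn as a stereocentre.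

What lies between the two ends? At the saddle point the reacting atoms form a ring of five atoms, with the ester carbonyl group s-cis to the reacting C7-C9 double bond. How far along the path does this saddle point lie, and where does it stand among the steps of its class?

Counted from the complex of the two partners, the energies are electronic, at B3LYP-D3(BJ)/def2-SVP in the gas phase; how far a bond has come is measured by the share made of its change in Wiberg bond order from end to end of the path. 25.9 kcal/mol up to the saddle point, -1.7 kcal/mol from end to end of the path. The saddle point has O6-C7 at 1.98 Å (bond order 0.40) and N3-C9 at 2.08 Å (bond order 0.39). There the two forming bonds have come 42% of their way on the mean; in its class, 71 steps computed alike, the median is 42% and eight of ten lie between 39% and 46%: this step lies inside that span. Of these steps the half with a reaction energy of +0.9 kcal/mol or under has its saddle points at a median of 40%, the other half at 44%: in this class the bonds have come less far at the saddle points of the steps with the lower reaction energies; this step is of the half with the lower reaction energies. Beside two other classes computed alike, from the most downhill on, each with its median reaction energy and the median of how far the bonds have come at its saddle points: 166 steps of the kind an intramolecular Diels-Alder reaction: -36.3 kcal/mol, 35%; 195 steps of the kind a rearrangement of an isocyanide to a nitrile: -19.3 kcal/mol, 61%; this step's own class, 71 steps: +0.9 kcal/mol, 42%. At the more reliable ωB97M-V/def2-TZVP the median reaction energy for this step's class would be about -5 kcal/mol in place of +0.9 kcal/mol, so over half of the steps counted for it are downhill, not uphill.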